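Start with the frontier orbitals and take nothing on trust: which of the two molecules in `Cc1ccc([Se:7]C)cc1.C[C:8](=[O:1])[O:3][OH:2]>>Cc1ccc([Se@@:7](C)=[O:2])cc1.C[C:8]([OH:1])=[O:3]` has electrons to offer? The step drawn here, read from left to right, is an oxidation of a selenide to the selenoxide by a peracid. Partner A is `C[Se:7]c1ccc(C)cc1`, which bears Se7, and partner B is `C[C:8](=[O:1])[O:3][OH:2]`, which bears O1, O2, O3, C8 and H2. The occupied side shows the HOMO of partner A at -5.5 eV at B3LYP-D3(BJ)/def2-SVP and the HOMO of partner B at -7.8 eV at B3LYP-D3(BJ)/def2-SVP. The empty side shows the LUMO of partner A at -0.3 eV at B3LYP-D3(BJ)/def2-SVP and the LUMO of partner B at -0.4 eV at B3LYP-D3(BJ)/def2-SVP. Which pairing of filled and empty orbitals has the narrower gap? Across the two partners, the gap from the HOMO of partner A to the LUMO of partner B at B3LYP-D3(BJ)/def2-SVP, 5.1 eV, is smaller than the gap from the HOMO of partner B to the LUMO of partner A at B3LYP-D3(BJ)/def2-SVP, 7.5 eV.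

An orbital gap names no bonds, so turn to the structures. Se7 carries a methyl group and a benzene ring that bears a methyl group of its own. In the peracid, O2 is bonded to O3 and H2, and C8 carries both O1 and O3. Two bonds form, Se7-O2 and H2-O1. Two break, O2-H2 and O2-O3. C8-O1 drops to a single bond, and O3-C8 rises to a double bond. Does all of this happen in one event, and in what sequence?

The path has a single stage, with a single imaginary frequency of 271i cm-1. The optimised saddle point has 2.31 Å for Se7-O2 and 1.72 Å for H2-O1 and 1.00 Å for O2-H2 and 1.77 Å for O2-O3 at the transition state. Against that stand O2-H2 at 0.99 Å at the reactant end of the path and O2-O3 at 1.43 Å. Lengths alone leave the progress of each bond open. Here by bond order is meant the Wiberg bond order in the IAO basis, by charge the IAO charge, at B3LYP-D3(BJ)/def2-SVP. How far has each bond come? Se7-O2 has made 35% of its change in bond order at the transition state, and O2-O3 has made 42% of its change in bond order. H2-O1 has made 9% of its change in bond order, and O2-H2 has made 6% of its change in bond order. What about the sequence? Along the path O2-H2 lags behind Se7-O2, and along the path H2-O1 lags behind O2-O3. Along the path H2-O1 and O2-H2 change together. Where between the two ends does the saddle point lie? The four forming and breaking bonds have made 23% of their change in bond order on average at the transition state, and the transition state is early.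

Which partner actually gives electrons? Partner A has given up 0.38 e of charge at the transition state, and partner B has taken up 0.38 e of charge at the transition state. The selenium atom carries 0.21 e on Se7 at the reactant end of the path and then 0.45 e on Se7 at the transition state.

What does it cost to bring each partner into shape? The setting, unless another is named: electronic energy, ωB97M-V/def2-TZVP//B3LYP-D3(BJ)/def2-SVP, the gas phase, with a barrier measured from the complex of the two partners. For the two shapes, the electronic distortion energy of partner A at B3LYP-D3(BJ)/def2-SVP in the gas phase, 0.7 kcal/mol, is smaller than that of partner B, 20.5 kcal/mol. Once bent, the partners meet with an electronic interaction energy of -19.6 kcal/mol between the two distorted partners at the transition state at B3LYP-D3(BJ)/def2-SVP in the gas phase.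

How high is the barrier, then? The calculation gives a 20.2 kcal/mol barrier above the complex of the two partners, in electronic energy at ωB97M-V/def2-TZVP//B3LYP-D3(BJ)/def2-SVP in the gas phase. And where does the step end? The path closes with a -39.2 kcal/mol reaction energy between the minima at the two ends of the path, in electronic energy at ωB97M-V/def2-TZVP//B3LYP-D3(BJ)/def2-SVP in the gas phase.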